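Question: in `N[C:2](=[O:5])[C:7](O)(O)[C:6](=O)O>>N[C:2]([O:5][C:6](=O)O)=[C:7](O)O`, is the diol carbon between the amide and the acid group most negative at the transition state, of the three places on the path?

Answer. The reactant `N[C:2](=[O:5])[C:7](O)(O)[C:6](=O)O` is an amide and a carboxylic acid joined through one carbon that bears two hydroxyl groups; the product `N[C:2]([O:5][C:6](=O)O)=[C:7](O)O` has the carboxyl group on the former amide oxygen, next to a carbon-carbon double bond. C6-O5 forms and C7-C6 breaks, the reacting atoms making a ring of four atoms at the transition state.

Reactant end of the path, transition state, product end: in that order, the labelled atoms' IAO charges, at B3LYP-D3(BJ)/def2-SVP, in e: C6 0.49, 0.59, 0.66; C7 0.30, 0.07, 0.39; C2 0.43, 0.40, 0.09; O5 -0.47, -0.42, -0.36.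

C7 is the carbon with the two hydroxyl groups, drawn between the amide carbon and the carboxyl carbon, and of the three places it is at the transition state that C7 is most negative: by 0.23 e against the reactant end of the path, by 0.32 e against the product end. C6 is the carbon of the carboxyl group, the group that leaves carbon for oxygen; among the labelled atoms C6 has become more positive by 0.10 e on the way to the transition state, more than any other.

Once more in the order reactant end of the path, transition state, product end, the bonds that change have these Wiberg orders (IAO basis, at B3LYP-D3(BJ)/def2-SVP): C6-O5 0.00, 0.49, 1.03; C7-C6 0.88, 0.29, 0.01; C7-C2 0.90, 1.14, 1.61; C2-O5 1.63, 1.29, 0.90.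

C7-C6 ties the carboxyl group to the diol carbon, and C6-O5 ties it to the amide oxygen; among the bonds that form or break the one furthest along at the transition state is C7-C6, which breaks, at 68% of its change in bond order; the one least far along is C6-O5, which forms, at 48%. Over the bonds that form or break (C6-O5 and C7-C6), and not over those that only change their order, the synchronicity at the transition state comes to 0.82; at 1 all of them would have gone through the same share of their change in bond order.

The Wiberg orders of an atom's own changing bonds, summed at the reactant end of the path, then at the transition state, then at the product end: C7 (C7-C6 and C7-C2): 1.78, 1.43, 1.62, with its lowest value at the transition state; C6 (C6-O5 and C7-C6): 0.88, 0.78, 1.04, with its lowest value at the transition state. Of every 100 labelled atoms, in the steps computed for this set as this one was, that have two or more changing bonds and are more negative at the transition state than at either end of the path, the sum of these bonds' orders is lowest at the transition state, by 0.10 or more against both ends, in 95, neither lowest nor highest by that much in 5, and highest in 0; C7 is one of the 95 with the lowest sum at the transition state.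

For this migration of the carboxyl group from carbon to oxygen the calculation gives a barrier in electronic energy above the minimum at the reactant end of the path at ωB97M-V/def2-TZVP//B3LYP-D3(BJ)/def2-SVP in the gas phase that comes to 74.7 kcal/mol.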